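The bonds to account for in `C[C@@H:2]1[CH:6]=[C:9](Cl)[CH2:4][S:5]1(=O)=O>>C/[CH:2]=[CH:6]/[C:9](Cl)=[CH2:4].O=[S:5]=O` are C2-S5 and C4-S5, which break, and C2-C6, C6-C9 and C9-C4, which change their order. The step drawn here, read from left to right, is a cheletropic loss of sulfur dioxide from a 3-sulfolene to a diene.

Start with the reactant. It is a five-membered ring made of S5, C2, C6, C9 and C4. S5 is the sulfone sulfur and carries two oxygens, each drawn with a double bond. C2 and C4 are the two ring carbons attached to S5. The ring double bond lies between C6 and C9, the two ring atoms with no bond to S5. Now the groups. C2 carries a methyl group and one hydrogen, and it is the one stereocentre of the reactant, drawn with a defined configuration. C4 is a methylene carbon with two hydrogens. C6 has one hydrogen. C9 has no hydrogen and carries the chlorine atom. The two bonds to S5 are therefore unlike as drawn: C2-S5 ends at the carbon with the methyl group, and C4-S5 ends at a methylene carbon next to the carbon with the chlorine.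

Now the bookkeeping, read from left to right. C2-S5 breaks, and C4-S5 breaks in the same step. S5 leaves with its two oxygens as sulfur dioxide, `O=S=O`. That leaves C2, C6, C9 and C4 as an open chain of four carbons. C2-C6 rises to a double bond. C9-C4 rises to a double bond. C6-C9 drops to a single bond. The product of these changes is the diene `[CH2:4]=[C:9](Cl)/[CH:6]=[CH:2]/C`, and its double bond at C2 is drawn trans. No hydrogen moves, and the bonds to the chlorine atom and to the methyl group stay in place. C2 is no stereocentre in the diene. C4 is now the methylene end of the diene, and the chlorine atom sits on the neighbouring carbon, C9. The methyl group stays on C2, at the other end of the diene.

At B3LYP-D3(BJ)/def2-SVP in the gas phase: electronic energies, counted from the minimum at the reactant end of the path; a bond's progress is the share made of its change in Wiberg bond order between the path's two ends. The step has a barrier of 19.2 kcal/mol and a reaction energy of +1.8 kcal/mol. The saddle point in numbers: C2-S5 2.44 Å (bond order 0.28) and C4-S5 2.16 Å (bond order 0.43). At the saddle point the two breaking bonds have come 52% of their way on the mean; its class, 408 steps computed alike, has a median of 54%, with eight of ten from 50% to 58%: this step lies inside that span. Halved at the median of their reaction energies, +1.1 kcal/mol, these steps show a median of 54% at the saddle points of the half with the lower reaction energies and of 55% in the other half: within a point of each other: in this class the two halves do not part; this step is of the half with the higher reaction energies. Three classes computed alike, in the order of their median reaction energies, each with that median and with the median of how far the bonds have come at its saddle points: an intramolecular Diels-Alder reaction, 166 steps: -36.3 kcal/mol, 35%; a ring closure of an alpha-diazoimine to a 1,2,3-triazole, 54 steps: -22.4 kcal/mol, 20%; this step's class, 408 steps: +1.1 kcal/mol, 54%. In this step's class the bonds have come within 4 points of the class's median in eight of ten or more of the steps: so much to allow for on a next step of the class. With the geometries unchanged, a better level, ωB97M-V/def2-TZVP, gives this step a barrier of 32.4 kcal/mol and a reaction energy of +13.6 kcal/mol. At ωB97M-V/def2-TZVP the median reaction energy for this step's class would be about +14 kcal/mol in place of +1.1 kcal/mol.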